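`C[C:7]1(C)[O:8][CH:1]=[C:6]1c1cccc(C(F)(F)F)c1>>C[C:7](C)=[C:6](c1cccc(C(F)(F)F)c1)[CH:1]=[O:8]`

`CCC(=O)[C:6]1=[CH:1][O:8][C:7]1(C)C>>CCC(=O)[C:6]([CH:1]=[O:8])=[C:7](C)C`

The two reactions drawn here belong to one class: read from left to right, each is a four-electron ring opening of a 2H-oxete.

The single change between the two structures is the group on C6: a 3-(trifluoromethyl)phenyl ring in one, a propanoyl group in the other. Every other atom in the two drawings is the same. Each reactant is a four-membered ring of one oxygen and three carbons, with one carbon-carbon double bond in it. Going round the ring, C1 carries a hydrogen and is double-bonded to C6, C6 is singly bonded to C7, C7 carries two methyl groups and is singly bonded to O8, and O8 is singly bonded to C1. In the 3-(trifluoromethyl)phenyl member, C6 is bonded directly to a carbon of the benzene ring, and the trifluoromethyl group stands meta to that attachment. In the propanoyl member, C6 is bonded to the carbonyl carbon of the propanoyl group, which also carries an ethyl group.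

In both reactions O8-C7 breaks and the ring opens. C1-C6 drops to a single bond, C6-C7 rises to a double bond, and O8-C1 rises to a double bond. The varied group sits on C6, an atom whose two ring bonds change order and which is bonded to C7, one end of the breaking bond. Each product is an open-chain aldehyde: C1 keeps its hydrogen and is double-bonded to O8, and C6 is double-bonded to C7, which keeps its two methyl groups. C6 still holds the varied group, and in the propanoyl member's product it therefore carries a ketone carbonyl beside the aldehyde carbon.

Both members' barriers are counted from the reactant at its lowest located minimum; the numbers compared are electronic energies at B3LYP-D3(BJ)/def2-SVP; each structure is the one optimised in the gas phase, with the solvent model added by a single-point calculation; no lower barrier is named where the two lie within 1.0 kcal/mol. The 3-(trifluoromethyl)phenyl member's barrier stands at 24.2 kcal/mol and the propanoyl member's at 19.7 kcal/mol in the gas phase; between the two lies a gap of 4.5 kcal/mol, the propanoyl member being the lower. The 3-(trifluoromethyl)phenyl member comes to a barrier of 22.2 kcal/mol in a conductor-like polarizable continuum model of acetonitrile, the propanoyl member to one of 17.9 kcal/mol; the gap is 4.3 kcal/mol, and the lower barrier is the propanoyl member's. The barriers move by -2.0 kcal/mol for the 3-(trifluoromethyl)phenyl member and by -1.8 kcal/mol for the propanoyl member between the gas phase and the conductor-like model of acetonitrile; the gap, the propanoyl member's barrier less the 3-(trifluoromethyl)phenyl member's, goes from -4.5 kcal/mol to -4.3 kcal/mol: a move of 0.2 kcal/mol. For the 368 pairs counted in this class, which 264 reactions make up, the sizes of the moves have these medians: 1.8 kcal/mol for a barrier, 0.4 kcal/mol for a gap; for eight of ten gaps the move is 0.9 kcal/mol or less; 296 of the pairs have a gap that is called in the gas phase: in the conductor-like model of acetonitrile the order is kept in 287 of these, turned round in none and too close to call in 9; this pair is one of those counted. When a further pair of the class is taken up, the estimate of the gap in the conductor-like model of acetonitrile is the gap in the gas phase, to within 0.9 kcal/mol in eight cases of ten; the barriers themselves move at least twice as far: 1.8 kcal/mol in the median against 0.4 kcal/mol; the 0.9 kcal/mol comes from the spread of the gaps' moves and says nothing of the error of the continuum model. With 0.2 kcal/mol, the move of this pair's gap lies within the allowance of 0.9 kcal/mol; the pair's order holds: the propanoyl member has the lower barrier in the gas phase and in the conductor-like model of acetonitrile.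

How often such an estimate holds was counted on some computed cases of the class; for further cases it may hold less often.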